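Question: trace the step `Fc1ccccc1[C:9]#[N+:2][S-:8].c1coc([C:7]#[CH:4])c1>>Fc1ccccc1-[c:9]1[n:2][s:8][cH:4][c:7]1-c1ccco1` from the reactant end to the product end, and state where its transition state lies and how high its barrier is.

Begin with the left side. In `Fc1ccccc1[C:9]#[N+:2][S-:8]`, C9 carries a phenyl ring with a fluorine on the ring carbon next to the point of attachment. C9 is drawn triple-bonded to N2, which bears a formal positive charge, and N2 is bonded to S8, which bears a formal negative charge. In the partner, `[CH:4]#[C:7]c1ccco1`, C7 carries a furan ring, attached through the ring carbon next to the oxygen. C7 is drawn triple-bonded to C4, and C4 bears a single hydrogen and no ring. Each end of the first molecule therefore faces one end of the second: C9 with its phenyl ring meets C7 with its furan ring, and S8 meets the hydrogen-bearing C4.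

The right side, `Fc1ccccc1-[c:9]1[n:2][s:8][cH:4][c:7]1-c1ccco1`, holds one new five-membered ring. Two bonds form, C9-C7 and S8-C4, and N2 stays bonded to both C9 and S8. The drawing places the phenyl ring on C9 and the furan ring on C7, so the two rings stand on neighbouring atoms, while C4 keeps its hydrogen. C9-N2 and C7-C4, drawn triple on the left, are ring bonds on the right.

The step drawn here, read from left to right, is a 1,3-dipolar cycloaddition of a nitrile sulfide to an alkyne. The path runs in one stage.

Two bonds have to be made, and the path has a single saddle point to locate. What follows is electronic energy at B3LYP-D3(BJ)/def2-SVP in the gas phase wherever nothing else is named, with each barrier counted from the complex of the two partners. By bond order is meant the Wiberg bond order in the IAO basis.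

Where on the path does the transition state lie? The transition state comes at 28% of the stretch of the path in which the bonds change. The atoms to watch there are C9 facing C7 and S8 facing C4. 28% into the stretch of the path in which the bonds change, the electronic energy at B3LYP-D3(BJ)/def2-SVP in the gas phase stands at 15.2 kcal/mol above the complex of the two partners; C9-C7 is 2.37 Å long (bond order 0.21), S8-C4 is 2.54 Å long (0.31).

How far have the bond changes come at this saddle point? Judged by how far the bond changes have come, the transition state is early.

How high is the barrier? The calculation gives a barrier in electronic energy above the complex of the two partners at B3LYP-D3(BJ)/def2-SVP in the gas phase that comes to 15.2 kcal/mol. Beside it stands a barrier in electronic energy above the complex of the two partners at ωB97M-V/def2-TZVP//B3LYP-D3(BJ)/def2-SVP in the gas phase that comes to 16.9 kcal/mol.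

Then the two new bonds again, C9-C7 and S8-C4. 98% into the stretch of the path in which the bonds change, the electronic energy at B3LYP-D3(BJ)/def2-SVP in the gas phase stands at 52.7 kcal/mol below the complex of the two partners; C9-C7 is 1.49 Å long (bond order 1.13), S8-C4 is 1.87 Å long (1.13). The point at 98% of that stretch is not the path's end: its energy stands 17.1 kcal/mol above the minimum at the product end of the path. The path as a whole has a reaction energy of -69.8 kcal/mol in electronic energy between the minima at the two ends of the path at B3LYP-D3(BJ)/def2-SVP in the gas phase. With the geometries unchanged, a better level, ωB97M-V/def2-TZVP, gives this step a reaction energy of -79.4 kcal/mol.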